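`[CH2:1]=[S+:6][O-:5].CC/[CH:8]=[CH:2]/C=O`

C1-C8 and O5-C2 have to form, and C1-S6 and C8-C2 each drops to a single bond: `[CH2:1]=[S+:6][O-:5].CC/[CH:8]=[CH:2]/C=O>>CC[C@H:8]1[CH2:1][S:6][O:5][C@@H:2]1C=O`. As drawn, from left to right, this step is a 1,3-dipolar cycloaddition of a sulfine (a thiocarbonyl oxide) to an alkene. On the left, `[CH2:1]=[S+:6][O-:5]` is the sulfine: C1 is a methylene end, double-bonded to S6, which carries the formal plus charge, and S6 holds O5, which carries the formal minus charge. Its partner `CC/[CH:8]=[CH:2]/C=O` is an unsaturated aldehyde with a trans double bond between C8 and C2. C8 bears an ethyl group and one hydrogen; C2 bears the formyl group and one hydrogen. On the right, `CC[C@H:8]1[CH2:1][S:6][O:5][C@@H:2]1C=O` is one neutral molecule with a saturated five-membered ring, running C1, S6, O5, C2, C8, with sulfur and oxygen as ring neighbours. Its formal charges are gone, S6 is now a two-coordinate sulfur, and C8 and C2 are both drawn as stereocentres. One set of geometries, optimised at B3LYP-D3(BJ)/def2-SVP, serves both levels; reaction energies are differences between the separate, relaxed molecules of the two sides; the comparison is of electronic energies in the gas phase. This step's reaction energy is -40.7 kcal/mol at B3LYP-D3(BJ)/def2-SVP and -32.2 kcal/mol at ωB97M-V/def2-TZVP; that is a shift of +8.5 kcal/mol. Among the 512 steps counted for this class, shifts run from +6.5 kcal/mol to +9.6 kcal/mol in eight cases of ten, with a median of +8.1 kcal/mol; this step is among those counted and lies inside that span. For a further step of this class, its reaction energy at B3LYP-D3(BJ)/def2-SVP plus 8.1 kcal/mol stands for the one at ωB97M-V/def2-TZVP, allowing 1.6 kcal/mol (how far the span above reaches from its median); it is the shift's spread that the margin measures: how near either level comes to the true value is another matter. For this step the rule yields -40.7 kcal/mol plus 8.1 kcal/mol, that is -32.6 kcal/mol, against -32.2 kcal/mol at ωB97M-V/def2-TZVP; the difference, 0.4 kcal/mol, is inside the margin.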